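In `[CH2:7]=[CH:9][CH2:6][O:3][c:10]1[cH:1][cH:2][cH:11]c(C(N)=O)c1` an allyl ether hangs on a benzene ring that also carries a primary carboxamide group. The ether oxygen O3 sits on ring carbon C10, and the amide stands on a ring carbon that takes no part in the bond changes, meta to C10 on the side away from C1. C1, the neighbour of C10, bears a hydrogen. The allyl chain runs from O3 through the methylene carbon C6 and the central carbon C9 to the terminal methylene carbon C7.

The product `[CH2:6]=[CH:9][CH2:7][C@@H:1]1[CH:2]=[CH:11]C(C(N)=O)=C[C:10]1=[O:3]` shows what has to happen. C1-C7 forms, and O3-C6 breaks. C10-O3 rises to a double bond, giving a ring ketone, and C6-C9 rises to a double bond, while C9-C7 drops to a single bond. C1 ends as a saturated carbon that holds the transposed allyl group and its hydrogen, so the six-membered carbocycle of the product is a cyclohexadienone. The whole change is `NC(=O)c1c[c:10]([O:3][CH2:6][CH:9]=[CH2:7])[cH:1][cH:2][cH:11]1>>NC(=O)C1=C[C:10](=[O:3])[C@H:1]([CH2:7][CH:9]=[CH2:6])[CH:2]=[CH:11]1`.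

At the saddle point six of the labelled atoms form a ring, in a boat shape, and a bond that changes lies outside that ring. This geometry, like those of the minima on both sides, was optimised at B3LYP-D3(BJ)/def2-SVP; all other levels are single points on these geometries. How high is the barrier, and how does its value depend on the level chosen? A convention comes before any energy: unless something else is named, an energy here is an electronic energy at B3LYP-D3(BJ)/def2-SVP in the gas phase, and a barrier is counted from the reactant at its lowest located minimum.

The shifts are taken in the order of the levels' names. In the calculation, set against B3LYP-D3(BJ)/def2-SVP, M06-2X/6-311+G(d,p)//B3LYP-D3(BJ)/def2-SVP raises the barrier, counted from the reactant at its lowest located minimum, by 6.8 kcal/mol, both in electronic energy in the gas phase. With the same basis set and another functional, set against B3LYP-D3(BJ)/def2-SVP, ωB97X-D/6-311+G(d,p)//B3LYP-D3(BJ)/def2-SVP raises the barrier, counted from the reactant at its lowest located minimum, by 5.0 kcal/mol, both in electronic energy in the gas phase. For the remaining level, set against B3LYP-D3(BJ)/def2-SVP, ωB97X-D/def2-TZVP//B3LYP-D3(BJ)/def2-SVP raises the barrier, counted from the reactant at its lowest located minimum, by 6.5 kcal/mol, both in electronic energy in the gas phase.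

The barriers themselves come next: on the geometries optimised at B3LYP-D3(BJ)/def2-SVP, the saddle point's and those of the minima on both sides, the barrier in electronic energy above the reactant at its lowest located minimum in the gas phase comes to 38.3 kcal/mol at B3LYP-D3(BJ)/def2-SVP, 45.1 kcal/mol at M06-2X/6-311+G(d,p), 43.3 kcal/mol at ωB97X-D/6-311+G(d,p) and 44.7 kcal/mol at ωB97X-D/def2-TZVP.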